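`[H]/[N:5]=[C:2]1/[C:9](=O)O[CH:1]=[C:3]1C`

Three groups sit on the reacting atoms in the drawing: an imine nitrogen, N5, carrying one hydrogen on C2, a lactone carbonyl at C9 and a methyl group on C3. The step as drawn is `[H]/[N:5]=[C:2]1/[C:9](=O)O[CH:1]=[C:3]1C>>C[C:3]([CH:1]1O[C:9]1=O)=[C:2]=[NH:5]`. The steps of one class all share one pattern of changing bonds between the same elements; in this step a carbon-carbon bond forms, a carbon-carbon bond breaks, a carbon-carbon single bond becomes a double bond and a carbon-carbon double bond becomes a single bond; the members are steps that start from one molecule, taken from two public data sets and computed anew. In the steps of one class the same bonds change and the same ones share an atom; the members have at most 10 non-hydrogen atoms.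

The reactant is a five-membered lactone ring made up of C1, C2, C3, C9 and the ring oxygen. C9 is the carbonyl carbon, bonded to the ring oxygen and to C2. C2 carries the imine and stands between C9 and C3. C3 and C1 share the carbon-carbon double bond of the ring, and C1 bears one hydrogen and the ring oxygen. In this step the C9-C2 bond breaks and the C9-C1 bond forms. In the same step C2-C3 rises to a double bond and C3-C1 drops to a single bond. At the saddle point C1, C2, C3 and C9 make up a ring of four, with N5 outside it. The product is `C[C:3](=[C:2]=[NH:5])[CH:1]1O[C:9]1=O`, a three-membered lactone ring of C1, C9 and the oxygen. On C1 it carries a ketenimine, in which C2 now bears double bonds to both C3 and N5.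

The two barriers told here count from the minimum at the reactant end of the path; in this class one molecule passes through the saddle point; all at B3LYP-D3(BJ)/def2-SVP, geometries and harmonic frequencies too, as an ideal gas at 298.15 K and 1 atm. To reach a free energy of activation the electronic barrier is corrected for zero-point energy, for thermal enthalpy and, through minus the temperature times its change, for entropy. For this step the calculation gives 89.7 kcal/mol in electronic energy and 85.6 kcal/mol in free energy: its correction is -4.1 kcal/mol. Taken alone the entropy term amounts to -1.0 kcal/mol; with one molecule, translation is kept and rotation nearly so, and what changes is vibration. Over 812 counted steps of the class: a median correction of -2.1 kcal/mol, -3.8 kcal/mol to -0.1 kcal/mol for four in five; this step's correction lies under that range. For a further step of the class: its electronic barrier less 2.1 kcal/mol, margin 2.0 kcal/mol: enough in at least four of five counted steps. What the median correction gives here, 87.6 kcal/mol, misses the computed 85.6 kcal/mol by 2.0 kcal/mol: inside the margin; the margin is the longer of that range's two sides from the median, so a step beyond the end nearer the median can still lie inside it.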